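How high is the barrier for swinging the fluorinated ring around on this molecule? Here it is, with start and end drawn alike: `c1(S(=O)(N2[C@@H:4](C[C@H](C2)S)[c:5]2[n:6]([c:9](nn2)[S:8]C)-[c:3]2[c:1](c(cc([c:10]2[F:2])F)F)[F:7])=O)ccc2c(cccc2)c1`. Both geometries and energies stem from OrbMol v2, which is a neural network potential. I begin with the connectivity. The core is a five-membered aromatic ring holding three nitrogens, and N6 of that ring carries a benzene ring through C3, which makes the single bond N6-C3 the axis. The motion is a biaryl-type turn through the plane. The benzene ring has its only hydrogen opposite C3, and every other free position holds fluorine. Both rings stay intact through the turn, with every bond in place. Of the four atoms beside the axis, C5 bears a branched alkyl carbon, C9 bears a sulfur substituent, C1 bears a fluorine and C10 bears a fluorine. The sulfur S8 holds a methyl group. The carbon on C5 keeps one hydrogen, H4, and belongs to a saturated five-membered ring with one ring nitrogen. That nitrogen carries a sulfonyl group ending in naphthalene, and a thiol hangs on the same saturated ring.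

The drawing leaves several things open. How far do the two aromatic rings lean apart at each point? Which atoms have to slide past each other? How tight do those passages get? Do the axis and the outer angle at N6 give way? How high does the energy climb, and do start and end come out level?

Now the shape, point by point. At the saddle point the twist about N6-C3 comes to 3°; it is about 65° in the form it leaves and about 65° in the form it reaches. The torsion C9-N6-C3-C10 is 179° in the transition state. Going through the plane brings C9 past C1 and C5 past C10. Where C9 passes C1, the nearest approach is S8···F7 at 2.47 Å. Where C5 passes C10, the nearest approach is H4···F2 at 2.01 Å. The potential imitates ωB97M-V in def2-TZVPD. At the transition state N6-C3 reads 1.43 Å; it is 1.41 Å in the form it leaves and 1.41 Å in the form it reaches. The angle C5-N6-C3 reads 129° in the transition state, against 128° in the form it leaves and 128° in the form it reaches.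

Now the energies. The zero is the starting minimum, with gas-phase electronic energy, except where stated. The turn costs a 29.1 kcal/mol barrier in electronic energy and a barrier of 30.5 kcal/mol in free energy at 298 K, Grimme's treatment of low modes. The barrier rests on one starting conformer. The end minus the start comes to 0.0 kcal/mol in electronic energy, and the two count as level. In free energy at 298 K, end minus start is -0.1 kcal/mol. One last note for my own bookkeeping concerns the other way through. The passage with C9 facing C10 was not computed.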